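The forecaster could see the drawn structures, the bonds that change, the level and the medium, and it could see no number of the calculation. The step on the page is `Cc1ccc([C:5]2=[C:2](C(F)(F)F)[CH2:4][C:6](=[O:1])[CH2:9]2)cc1>>Cc1ccc([C:5]([C:2](C(F)(F)F)=[CH2:4])=[CH2:9])cc1.[C-:6]#[O+:1]`. As drawn, from left to right, this step is a cheletropic loss of carbon monoxide from a cyclic ketone to a diene.

The ring has five atoms: C5, C2, C4, C6 and C9. C6 carries the carbonyl oxygen O1, C2 carries the trifluoromethyl group, and C5 carries the aryl ring. The ring double bond joins C5 and C2. The bonds C4-C6 and C9-C6 break, so C6 leaves with O1 as carbon monoxide. C2-C5 drops to a single bond, and C4-C2 and C5-C9 each rise to a double bond, so C4 and C9 become the methylene ends of the diene.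

The forecaster expected the aryl group on C5 to conjugate with the forming C5-C9 double bond. That should stabilise the electron density released from C9-C6 at an early point, and C9-C6 should be the longer of the two breaking bonds at the transition state. The trifluoromethyl group on C2 was thought to give little stabilisation to the developing C4-C2 double bond, so C4-C6 should stay somewhat shorter. The forecaster argued that the climb would come from two strong carbon-carbon bonds weakening at once. The gain from the carbon-oxygen triple bond and the diene should arrive in full only past the transition state. Aryl conjugation in the diene should take a little off the climb. The transition state should lie around the middle of the path.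

Now to the optimised structures. The ketone starts with C4-C6 at 1.53 Å at the reactant end of the path and C9-C6 at 1.53 Å. Moving along the path, the saddle point has C4-C6 at 2.12 Å at the transition state. The forecast of 2.12 Å for C4-C6 is exactly the calculated value and counts as a hit. The second breaking bond stands at C9-C6 at 2.13 Å. The forecast of 2.26 Å for C9-C6 is 0.13 Å longer than the calculated value and counts as a hit.

Lengths tell only part of the story for a chemist reading this structure. By bond order is meant the Wiberg bond order in the IAO basis, by charge the IAO charge, at B3LYP-D3(BJ)/def2-SVP. The two ring bonds to the carbonyl carbon come out with a C4-C6 bond order of 0.40 at the transition state and a C9-C6 bond order of 0.40. In the carbon frame of the coming diene, the structure has a C4-C2 bond order of 1.41, a C5-C9 bond order of 1.41 and a C2-C5 bond order of 1.34. The departing carbonyl group shows a C6-O1 bond order of 2.27. The carbonyl carbon carries 0.40 e on C6 at the reactant end of the path and then 0.22 e on C6 at the transition state.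

How far has each bond come? C4-C6 has made 58% of its change in bond order, and C9-C6 has made 59% of its change in bond order. Along the path C9-C6 and C4-C6 change together, with a synchronicity of 0.99 at the transition state. The path runs in one stage. As for the position of the saddle point along that path, the blind forecast that the transition state would be central holds: the saddle point is central.

That leaves the energy of the step. What follows is electronic energy at ωB97X-D/def2-SVP on geometries from B3LYP-D3(BJ)/def2-SVP in the gas phase wherever nothing else is named, with each barrier counted from the minimum at the reactant end of the path. Going from ketone to diene and carbon monoxide costs a 35.0 kcal/mol reaction energy in electronic energy between the minima at the two ends of the path at ωB97X-D/def2-SVP//B3LYP-D3(BJ)/def2-SVP in the gas phase. Standing between the two ends is a barrier in electronic energy above the minimum at the reactant end of the path at ωB97X-D/def2-SVP//B3LYP-D3(BJ)/def2-SVP in the gas phase that comes to 63.9 kcal/mol. The blind forecast of 47.0 kcal/mol for the barrier in electronic energy above the minimum at the reactant end of the path at ωB97X-D/def2-SVP//B3LYP-D3(BJ)/def2-SVP in the gas phase lies 16.9 kcal/mol under the calculated value. With the geometries unchanged, a better level, ωB97M-V/def2-TZVP, gives this step a barrier of 56.8 kcal/mol and a reaction energy of +25.0 kcal/mol.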